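`O=[C:5]=[CH:8]Br.FC(F)[CH:9]=[O:6]`

Bromine and hydrogen are the two substituents on C8 of the ketene `O=C=CBr`, while hydrogen and a difluoromethyl group are the two on C9 of the aldehyde `O=CC(F)F`; the whole change, with the reacting atoms labelled, is drawn as `O=[C:5]=[CH:8]Br.FC(F)[CH:9]=[O:6]>>O=[C:5]1[C@H:8](Br)[C@H:9](C(F)F)[O:6]1`. C5, the second carbon of the ketene, carries a terminal oxygen and no other substituent. O6 is the carbonyl oxygen of the aldehyde, and C9 is its sole neighbour. The bromine stands directly on a reacting atom. The two fluorine atoms stand on the carbon next to C9, one bond removed from it.

The step drawn here, read from left to right, is a [2+2] cycloaddition of a ketene with a carbonyl compound to a beta-lactone.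

Two bonds form in this step, and each joins one molecule to the other. C8-C9 forms between the ketene carbon that bears the bromine and the aldehyde carbon. C5-O6 forms between the ketene carbon that bears the terminal oxygen and the aldehyde oxygen. No bond breaks outright. C8-C5 drops to a single bond, and C9-O6 drops to a single bond. The double bond from C5 to its terminal oxygen stands on both sides of the arrow.

Counting neighbours in the drawings gives the same account atom by atom: C5 goes from two neighbours to three, C8 from three to four, C9 from three to four and O6 from one to two. The drawn product `O=[C:5]1[O:6][C@@H:9](C(F)F)[C@H:8]1Br` holds a four-membered ring of three carbons and one oxygen, running from C5 to C8, on to C9, on to O6 and back to C5. In that ring, C5 is the carbonyl carbon, bonded to C8 and to the ring oxygen O6. C8 holds the bromine and a hydrogen. C9 holds the difluoromethyl group and a hydrogen, and it is the carbon bonded to O6. The bromine and the difluoromethyl group therefore stand on neighbouring ring carbons. Both C8 and C9 are stereocentres in the product, each drawn with a defined configuration.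

How far a bond has come means the share that it has made of its change in Wiberg bond order between the path's two ends; energies are electronic, at B3LYP-D3(BJ)/def2-SVP, in the gas phase, counted from the complex of the two partners. 20.4 kcal/mol is the barrier, -32.9 kcal/mol the reaction energy. The saddle point in numbers: C8-C9 2.18 Å (bond order 0.32) and C5-O6 1.96 Å (bond order 0.30).

At the saddle point the two forming bonds have come 30% of their way on the mean; its class, 342 steps computed alike, has a median of 34%, with eight of ten from 29% to 41%: this step lies at the lower edge of that span, within a point of its end. Of these steps the half with a reaction energy of -30.7 kcal/mol or under has its saddle points at a median of 32%, the other half at 36%: 4 points apart, the more downhill half the less far along, but step by step the tie is weak (a correlation of +0.33 between reaction energy and progress; under +0.50): in this class the two halves do not part clearly; this step is of the more downhill half. Over 87 classes computed alike the classes' saddle points lie at a median of 27% in the most downhill third of the classes, by their median reaction energies (-107.9 kcal/mol to -31.5 kcal/mol), of 39% in the middle third and of 51% in the third at the uphill end (-9.5 kcal/mol to +39.7 kcal/mol); this step's class, at -30.7 kcal/mol, stands in the middle third; for related steps textbooks know this direction, the more downhill the earlier the saddle point, as the Hammond postulate. A next step of this step's class has 7 points to allow for around the class's median: eight of ten or more of its steps keep within that.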